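Student: In `C[O:4][CH2:7][N:1]=[C:5](N)N>>C[O:4][C:5](N)(N)[N:1]=[CH2:7]`, how does the methoxy oxygen get from one carbon to the other, and how high is the climb?

Tutor: Start with what the drawing shows. In the reactant `C[O:4][CH2:7][N:1]=[C:5](N)N` the oxygen O4 carries a methyl group and is bonded to the methylene carbon C7. C7 is bonded to the nitrogen N1, and N1 is double-bonded to C5, which carries two amino groups. In the product `C[O:4][C:5](N)(N)[N:1]=[CH2:7]` O4 sits on C5 beside the two amino groups, and the double bond now joins N1 and C7. Four bonds are involved: C5-O4 forms, C7-O4 breaks, C5-N1 drops to a single bond, and C7-N1 rises to a double bond. The atoms O4, C7, N1 and C5 make a ring of four atoms at the transition state.

What would one anticipate from the structures alone? A forecaster who saw no numbers reasoned that the lone pair on N1 could push toward C7 as the carbon-oxygen bond stretches. It reasoned that the two amino groups should make C5 reluctant to accept the oxygen until the double bond to N1 has weakened. The forecaster concluded that the cleavage would run ahead of the closure, and that the path would pass through something like a tight ion pair. From that the forecaster inferred that the path would run in two stages, cleavage and then attack. The forecaster judged the product to be the worse-off side and expected a late transition state. The forecaster thought that charge separation with no medium around it should push the barrier up, while the lone pairs on the migrating oxygen should keep it from being enormous.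

Now walk along the path. Two conventions come before any number: by bond order is meant the Wiberg bond order in the IAO basis, and barriers are counted from the minimum at the reactant end of the path; unless something else is named they are given in electronic energy, in the gas phase, at B3LYP-D3(BJ)/def2-SVP.

Look at the top of the path and at both bonds to O4 there: at 44% of the stretch of the path in which the bonds change the electronic energy at B3LYP-D3(BJ)/def2-SVP in the gas phase is 56.6 kcal/mol above the minimum at the reactant end of the path, with C5-O4 at 2.27 Å (bond order 0.20), C7-O4 at 2.20 Å (0.29). As for the saddle point, the transition state comes at 44% of the stretch of the path in which the bonds change. On its position: the blind forecast that the transition state would be late does not hold: judged by how far the bond changes have come, the transition state is central.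

For the height of the climb the calculation gives a barrier in electronic energy above the minimum at the reactant end of the path at B3LYP-D3(BJ)/def2-SVP in the gas phase that comes to 56.6 kcal/mol. A single-point energy on the same geometry gives a barrier in electronic energy above the minimum at the reactant end of the path at ωB97M-V/def2-TZVP//B3LYP-D3(BJ)/def2-SVP in the gas phase that comes to 60.1 kcal/mol. On the height: the blind forecast of 42.0 kcal/mol for the barrier in electronic energy above the minimum at the reactant end of the path at B3LYP-D3(BJ)/def2-SVP in the gas phase came out 14.6 kcal/mol too low.

Next, ask where each of the two bonds to O4 makes its change. For the bond that breaks, C7-O4 is half changed at 31% of the stretch of the path in which the bonds change. For the bond that forms, C5-O4 is half changed at 68% of that stretch. On the sequence: the blind forecast that C7-O4 would change before C5-O4 along the path holds: along the path C7-O4 changes before C5-O4. On the shape of the path: the forecast that the path would run in two stages does not hold: the path runs in one stage.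

Finally, go to the product end of the stretch and look at where O4 now stands relative to the two carbons: at 98% of the stretch of the path in which the bonds change the electronic energy at B3LYP-D3(BJ)/def2-SVP in the gas phase is 27.1 kcal/mol above the minimum at the reactant end of the path, with C5-O4 at 1.56 Å (bond order 0.78), C7-O4 at 2.59 Å (0.02).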